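`C[SiH:1](C)[C@@H:7]1[CH:6]=[CH:4][CH:5]=[C:3]1c1ccco1`

Two bonds are at stake in this step, in which Si1-C3 has to form and Si1-C7 has to break: `C[SiH:1](C)[C@@H:7]1[CH:6]=[CH:4][CH:5]=[C:3]1c1ccco1>>C[SiH:1](C)[C@:3]1(c2ccco2)[CH:7]=[CH:6][CH:4]=[CH:5]1`. The ring holds five carbons, namely C7, C6, C4, C5 and C3. C7 carries a hydrogen and the dimethylsilyl group, C3 carries the furan ring, and the two atoms are neighbours in the ring. In the product, silicon stands on C3 beside the furan ring, while C7 keeps its hydrogen. The ring's bonds change with it: C7-C6 rises to a double bond, as does C5-C4, while C3-C5 and C4-C6 each drop to a single bond. As drawn, from left to right, this step is a [1,5]-sigmatropic shift of a silyl group around a cyclopentadiene ring.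

The saddle point and the minima on both sides were optimised at B3LYP-D3(BJ)/def2-SVP, and every other level here is a single point on those geometries. How high is the barrier for this shift, how far does its number differ from level to level, and what becomes of the reaction energy? What follows concerns this one saddle point and these levels alone. Throughout, barriers are counted from the reactant at its lowest located minimum; unless something else is named they are given in electronic energy, in the gas phase, at B3LYP-D3(BJ)/def2-SVP.

Three other levels are taken up, in one order throughout: one that changes the basis set alone, then two that change functional and basis set alike. What does the change of basis set do? In electronic energy in the gas phase, the change from B3LYP-D3(BJ)/def2-SVP to B3LYP-D3(BJ)/6-31G(d)//B3LYP-D3(BJ)/def2-SVP moves the barrier, counted from the reactant at its lowest located minimum, by 0.3 kcal/mol, which counts as about the same. Turning to the first of the other two, in electronic energy in the gas phase, the change from B3LYP-D3(BJ)/def2-SVP to PBE0-D3(BJ)/def2-TZVP//B3LYP-D3(BJ)/def2-SVP lowers the barrier, counted from the reactant at its lowest located minimum, by 2.5 kcal/mol. For the remaining one, in electronic energy in the gas phase, the change from B3LYP-D3(BJ)/def2-SVP to M06-2X/6-311+G(d,p)//B3LYP-D3(BJ)/def2-SVP lowers the barrier, counted from the reactant at its lowest located minimum, by 3.0 kcal/mol.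

Now the barriers themselves. The optimised saddle point carries a barrier in electronic energy above the reactant at its lowest located minimum at B3LYP-D3(BJ)/def2-SVP in the gas phase that comes to 17.5 kcal/mol. The single point with the second basis set gives a barrier in electronic energy above the reactant at its lowest located minimum at B3LYP-D3(BJ)/6-31G(d)//B3LYP-D3(BJ)/def2-SVP in the gas phase that comes to 17.8 kcal/mol. The next single point gives a barrier in electronic energy above the reactant at its lowest located minimum at PBE0-D3(BJ)/def2-TZVP//B3LYP-D3(BJ)/def2-SVP in the gas phase that comes to 14.9 kcal/mol. The series closes with a barrier in electronic energy above the reactant at its lowest located minimum at M06-2X/6-311+G(d,p)//B3LYP-D3(BJ)/def2-SVP in the gas phase that comes to 14.5 kcal/mol.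

The reaction energies come in the same sequence. The two minima stand apart by a reaction energy of 8.0 kcal/mol in electronic energy between the separate, relaxed molecules of the two sides at B3LYP-D3(BJ)/def2-SVP in the gas phase. The single point with the second basis set gives a reaction energy of 8.0 kcal/mol in electronic energy between the separate, relaxed molecules of the two sides at B3LYP-D3(BJ)/6-31G(d)//B3LYP-D3(BJ)/def2-SVP in the gas phase. The next entry is a reaction energy of 7.6 kcal/mol in electronic energy between the separate, relaxed molecules of the two sides at PBE0-D3(BJ)/def2-TZVP//B3LYP-D3(BJ)/def2-SVP in the gas phase. The series closes with a reaction energy of 6.1 kcal/mol in electronic energy between the separate, relaxed molecules of the two sides at M06-2X/6-311+G(d,p)//B3LYP-D3(BJ)/def2-SVP in the gas phase.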